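The forecaster reasoned from what a chemist has on the page: the two structures, the bonds that change, the level and the medium. It reasoned with no number of the calculation in hand.

The drawing is where anyone has to start: `Fc1ccc([N:1]=[N+:3]=[N-:8])cc1.N#CC[CH:7]=[CH2:4]>>N#CC[C@H:7]1[N:8]=[N:3][N:1](c2ccc(F)cc2)[CH2:4]1`. As drawn, from left to right, this step is a 1,3-dipolar cycloaddition of an azide to an alkene. Partner A is `[N-:8]=[N+:3]=[N:1]c1ccc(F)cc1`, which bears N1, N3 and N8, and partner B is `[CH2:4]=[CH:7]CC#N`, which bears C4 and C7.

Read it the way you would read any ring closure on a whiteboard: count the atoms and see what joins what. On partner A, N1 carries the fluorophenyl ring, N3 sits in the middle of the chain and N8 is the free end. On partner B, C4 is the methylene end and C7 carries the cyanomethyl group. N1 has to end up joined to C4, and N8 has to end up joined to C7. So two bonds form, N1-C4 and N8-C7, and a five-membered ring closes with three nitrogens and two carbons in it. C4-C7 drops to a single bond, and N1-N3 drops to a single bond as well. The fluorophenyl ring and the cyano group come through the drawing untouched.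

From there the forecaster reasoned about the partners. It thought the cyanomethyl group would activate the double bond of partner B only weakly through induction. It thought the fluorophenyl ring would lower the orbitals of partner A slightly. The forecaster concluded that neither partner was strongly activated, and it guessed a barrier to match.

Next, the forecaster expected long contacts at the saddle point. The forecaster expected N1-C4 to be the shorter of the two. It reasoned that C4 was the open terminal carbon and that N1 carried more orbital coefficient at this end. It expected N8-C7 to be somewhat longer.

Last, the forecaster judged the step exothermic but not enormously so, and it expected a geometry roughly midway between the two ends. It guessed a central transition state.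

Now to the calculation, and to the shape of the path. The path has a single stage. One convention comes ahead of any height: unless something else is named, barriers are counted from the complex of the two partners and given in electronic energy, in the gas phase, at ωB97M-V/def2-TZVP//B3LYP-D3(BJ)/def2-SVP. Anyone who wants to know how much the answer leans on the method can read several methods side by side. On the geometries optimised at B3LYP-D3(BJ)/def2-SVP, the saddle point's and those of the minima on both sides, the barrier in electronic energy above the complex of the two partners in the gas phase comes to 19.3 kcal/mol at B3LYP-D3(BJ)/def2-SVP, 19.7 kcal/mol at B3LYP/6-31G(d), 21.4 kcal/mol at B3LYP-D3(BJ)/def2-TZVP, 18.7 kcal/mol at PBE0-D3(BJ)/def2-SVP and 23.3 kcal/mol at ωB97M-V/def2-TZVP. The blind forecast of 18.0 kcal/mol for the barrier in electronic energy above the complex of the two partners at ωB97M-V/def2-TZVP//B3LYP-D3(BJ)/def2-SVP in the gas phase turned out 5.3 kcal/mol too low.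

The whole step comes with a -25.0 kcal/mol reaction energy at ωB97M-V/def2-TZVP//B3LYP-D3(BJ)/def2-SVP in the gas phase, in electronic energy, between the minima at the two ends of the path.

Back to the saddle point and its two contacts. The optimised structure has an N1-C4 distance of 2.13 Å at the transition state. The forecast of 2.15 Å for N1-C4 turned out 0.02 Å too long, which counts as a hit. Across the ring stands an N8-C7 distance of 2.13 Å. The forecast of 2.30 Å for N8-C7 turned out 0.17 Å too long. For scale, the finished ring has an N1-C4 distance of 1.46 Å at the product end of the path and an N8-C7 distance of 1.49 Å.

Lengths say where the atoms are, and electrons are the next question: the charges are IAO charges and the bond orders are of Wiberg's kind, in the IAO basis, at B3LYP-D3(BJ)/def2-SVP. How much charge passes between the partners at that point? Partner A has taken up 0.03 e of charge at the transition state, and partner B has given up 0.03 e of charge at the transition state. Atom by atom, N1 shows a charge of -0.25 e on N1 at the reactant end of the path and then a charge of -0.17 e on N1 at the transition state. Its bonding partner C4 shows a charge of -0.29 e on C4 at the reactant end of the path and then a charge of -0.25 e on C4 at the transition state.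

The frontier orbitals of the two molecules are worth a look too. Partner A has the HOMO of partner A at -6.4 eV at B3LYP-D3(BJ)/def2-SVP and the LUMO of partner A at -1.2 eV at B3LYP-D3(BJ)/def2-SVP. Partner B has the HOMO of partner B at -7.7 eV at B3LYP-D3(BJ)/def2-SVP and the LUMO of partner B at -0.2 eV at B3LYP-D3(BJ)/def2-SVP. Put side by side, the gap from the HOMO of partner A to the LUMO of partner B at B3LYP-D3(BJ)/def2-SVP, 6.2 eV, is smaller than the gap from the HOMO of partner B to the LUMO of partner A at B3LYP-D3(BJ)/def2-SVP, 6.5 eV.

How far have the bonds come at the saddle point? The bond order of N1-C4 at the transition state, 0.34, and that of N8-C7, 0.36, are about the same. Inside the partners the same structure shows N1-N3 with a bond order of 1.40 at the transition state, C4-C7 with a bond order of 1.55 and N8-N3 with a bond order of 2.09. The two new contacts come with a synchronicity of 0.97 at the transition state. N1-C4 stands at 35% of its change in bond order at the transition state, and N8-C7 stands at 37% of its change in bond order. The two forming bonds have made 36% of their change in bond order on average. The blind forecast that the transition state would be central does not hold: the saddle point is early.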